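`O=C([C@@H](C)CC)c1c2[nH]c(c[c:2]([CH:5]3[CH2:7][CH2:4][NH:3][CH2:1][CH2:8]3)n2nc1)=O`

We begin at the part that moves, the saturated six-membered ring C8-C1-N3-C4-C7-C5, where N3 carries H3 and C5 carries C2.

`O=C([C@@H](C)CC)c1c2[nH]c(c[c:2]([CH:5]3[CH2:7][CH2:4][NH:3][CH2:1][CH2:8]3)n2nc1)=O`

No bond forms or breaks: this is a piperidine ring passing out of its chair. H3 on N3 is axial and C2 on C5 is equatorial in the starting chair. Outside the ring, C2 belongs to a fused heteroaromatic core built from a five-membered and a six-membered ring, and it sits beside the bridgehead nitrogen. A ketone with a branched butyl group hangs from the five-membered ring, far from N3. OrbMol v2 (a neural network potential) yielded both energies and geometries.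

The forecaster, holding only the drawing and the motion, took the ordinary chair-to-twist-boat path of a cyclohexane-like ring as the baseline. Torsional strain from nearly eclipsed bonds, met in a half-chair-like passage, was judged to set most of the barrier. Eclipsing around N3 looked cheaper, as a lone pair and a small hydrogen stand in for the hydrogens on carbon, even with the shorter carbon-nitrogen bonds. H3 axial seemed the poorer of the nitrogen orientations, which placed the start a little above the best chair and trimmed both energies a little. The fused group on C5 was expected to stay pseudo-equatorial and add little direct strain, and the forecaster reasoned that the ring could flatten on the side near N3 and leave that group at ease. The remote ketone side chain was taken to do nothing, and no new hydrogen bond seemed available to the nitrogen. The forecast therefore put the barrier slightly below that of the carbocycle, with the twist-boat lying clearly above the start.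

Now we turn to the calculation and walk the ring from its start to its end. A chair lies at the start and a twist-boat at the end. The ring's puckering amplitude goes from 0.55 Å in the chair to 0.61 Å in the transition state and to 0.80 Å in the twist-boat. We keep an eye on N3, the atom bonded to C1, C4 and H3. At the saddle point the total of the bond angles around N3 comes to 350°; it is about 330° in the chair and about 335° in the twist-boat.

Next we put energies on the board. The measure is gas-phase electronic energy, from the starting minimum, where nothing else is named. We write down a barrier of 11.7 kcal/mol in electronic energy. One starting conformer underlies the barrier. On the barrier in electronic energy the forecaster named 10.0 kcal/mol, which is 1.7 kcal/mol too low. Then we turn to the end of the step. The step ends 5.0 kcal/mol above its start in electronic energy. The guess of 5.5 kcal/mol for the end minus the start in electronic energy came out 0.5 kcal/mol too high. Beside these we enter a free energy barrier of 10.9 kcal/mol at 298 K (Grimme's treatment of low modes). The free energy of the step at 298 K comes to 4.9 kcal/mol. The same diagram gives us a return barrier of 6.7 kcal/mol in electronic energy. The potential imitates ωB97M-V/def2-TZVPD. We stop the walk at this minimum and mark its place on the diagram. This is the first leg of a ring inversion; the way on to the other chair was not computed.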